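`O=C1CC/[N+:1](=[CH:3]/C2CC2)[N-:6]1.C[CH:8]=[O:5]`

What does swapping the cyclopropyl group on C3 for a 4-bromophenyl group do to this cycloaddition?

Start with what both reactions share. The partner is acetaldehyde, `CC=O`, in each. The dipole is built on a ring of five atoms that holds a carbonyl group and two nitrogens. Inside that ring a positive N1 is bonded to a negative N6, and N1 carries a double bond out to C3. Here is the cyclopropyl reaction with its reacting atoms labelled: `O=C1CC/[N+:1](=[CH:3]/C2CC2)[N-:6]1.C[CH:8]=[O:5]>>C[C@@H:8]1[N:6]2C(=O)CC[N:1]2[C@H:3](C2CC2)[O:5]1`. Read it from left to right. Two bonds form, C3-O5 and N6-C8, and a new ring closes across the dipole. C3-N1 drops to a single bond, and O5-C8 drops to a single bond. The 4-bromophenyl reaction has the same labels and the same bond changes.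

The one change is the group on C3. In the cyclopropyl member that carbon bears a three-membered ring, `O=C1CC/[N+:1](=[CH:3]/C2CC2)[N-:6]1`. In the 4-bromophenyl member it bears a benzene ring with bromine opposite the point of attachment, `O=C1CC/[N+:1](=[CH:3]/c2ccc(Br)cc2)[N-:6]1`. The varied group therefore sits directly on an atom that gains a bond, and the new bond at that atom is C3-O5. N6, the other end of the dipole, is reached from C3 through N1.

Two questions are open now. How high is the barrier in each member? And what does each transition state look like?

Take the barrier. The level is ωB97M-V/def2-TZVP//B3LYP-D3(BJ)/def2-SVP in the gas phase, the energies are given in electronic energy and a barrier is counted from the separated molecules, unless something else is named. With that settled, from the cyclopropyl member to the 4-bromophenyl member the barrier in electronic energy above the separated molecules at ωB97M-V/def2-TZVP//B3LYP-D3(BJ)/def2-SVP in the gas phase goes up by 1.9 kcal/mol, from 4.6 kcal/mol to 6.5 kcal/mol.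

Now the transition states, which the calculation finds to be exo in each member. The bond orders are of Wiberg's kind, in the IAO basis, at B3LYP-D3(BJ)/def2-SVP. The bond to ask about now is C3-O5, on the carbon that carries the group; then comes N6-C8, at the other end of the dipole. How much of its change has each bond made, and how evenly do the two run? In the optimised structures, the two members are about the same in the mean share of their change in bond order that the two forming bonds have made, the share of its change in bond order that C3-O5 has made, the share of its change in bond order that N6-C8 has made and the synchronicity, all at the transition state. As for the place of the saddle point on the path, the transition state is central in both members.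

Where does the step end? Each member arrives at its new ring, and for that whole change the reaction energy in electronic energy between the separate, relaxed molecules of the two sides at ωB97M-V/def2-TZVP//B3LYP-D3(BJ)/def2-SVP in the gas phase for the 4-bromophenyl member, -24.5 kcal/mol, is higher than that for the cyclopropyl member, -26.9 kcal/mol.

Finally, for a second look at the two barriers, the barrier in electronic energy above the separated molecules at B3LYP-D3(BJ)/def2-SVP in the gas phase for the 4-bromophenyl member, 7.1 kcal/mol, is higher than that for the cyclopropyl member, 4.2 kcal/mol.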